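`Clc1ccccc1[C:4]([O:1][CH2:2][CH:3]=[CH2:8])=[CH2:6]`

Let us draw the ring in which the bonds change: O1, C2, C3, C8, C6 and C4, six reacting atoms, and the calculation finds them arranged as a boat at the saddle point. The starting ether is `Clc1ccccc1[C:4]([O:1][CH2:2][CH:3]=[CH2:8])=[CH2:6]`. O1 links the allyl part, C2 to C3 to C8, to the vinyl carbon C4, which also carries the chlorophenyl ring and the methylene end C6. Reading round the ring, C6-C8 forms and O1-C2 breaks. C4-O1 rises to a double bond, and C2-C3 rises to a double bond. C6-C4 drops to a single bond, and C3-C8 drops to a single bond. What we end up with is the ketone `Clc1ccccc1[C:4](=[O:1])[CH2:6][CH2:8][CH:3]=[CH2:2]`, with the chlorophenyl ring still on C4.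

So there is one saddle point on the board. How high does it stand, and how does the answer depend on the kind of energy in which we quote it?

We need a convention at this point: the level is ωB97M-V/def2-TZVP//B3LYP-D3(BJ)/def2-SVP in the gas phase and the energies are given in electronic energy, unless something else is named; a barrier is counted from the reactant at its lowest located minimum. In that convention the computed climb is a 34.2 kcal/mol barrier in electronic energy above the reactant at its lowest located minimum at ωB97M-V/def2-TZVP//B3LYP-D3(BJ)/def2-SVP in the gas phase.

Now we walk through the kinds of energy one at a time. With the vibrational ground state counted in, going from electronic energy to electronic energy with zero-point energy at B3LYP-D3(BJ)/def2-SVP in the gas phase lowers the barrier, counted from the reactant at its lowest located minimum, by 1.1 kcal/mol. Next comes the thermal part, and going from electronic energy to enthalpy at B3LYP-D3(BJ)/def2-SVP in the gas phase lowers the barrier, counted from the reactant at its lowest located minimum, by 1.5 kcal/mol. For the enthalpy itself we write down a 32.6 kcal/mol barrier in enthalpy above the reactant at its lowest located minimum at ωB97M-V/def2-TZVP//B3LYP-D3(BJ)/def2-SVP in the gas phase.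

What does the free energy do? In the harmonic treatment, going from electronic energy to free energy (harmonic, 1 atm) at B3LYP-D3(BJ)/def2-SVP in the gas phase moves the barrier, counted from the reactant at its lowest located minimum, by 0.2 kcal/mol, which counts as about the same. The number that we write on the board for it is a 34.0 kcal/mol barrier in free energy (harmonic, 1 atm) above the reactant at its lowest located minimum at ωB97M-V/def2-TZVP//B3LYP-D3(BJ)/def2-SVP in the gas phase.

The soft vibrations can also be handled after Grimme, and for that treatment we get a 33.8 kcal/mol barrier in free energy (low modes after Grimme, 1 atm) above the reactant at its lowest located minimum at ωB97M-V/def2-TZVP//B3LYP-D3(BJ)/def2-SVP in the gas phase.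

One choice remains, the standard state. For dissolved species a free energy is conventionally referred to a fixed unit molar concentration of every species, where a gas is referred to a fixed unit pressure. With that change of reference the same saddle point shows a 33.8 kcal/mol barrier in free energy (low modes after Grimme, 1 M) above the reactant at its lowest located minimum at ωB97M-V/def2-TZVP//B3LYP-D3(BJ)/def2-SVP in the gas phase.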